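What barrier does the step `C[C:5]#[N+:6][CH2-:9].COC(=O)C[C:3]#[C:8]C>>COC(=O)C[C:3]1=[C:8](C)[CH2:9][N:6]=[C:5]1C` have at each of three levels of theory on one set of optimised structures, and what shifts separate those levels?

Two bonds have to be made, C5-C3 and C9-C8, and the drawing shows none broken. The step drawn here, read from left to right, is a 1,3-dipolar cycloaddition of a nitrile ylide to an alkyne. In `[CH2-:9][N+:6]#[C:5]C`, C5 carries a methyl group and a triple bond to the positively charged N6, and N6 is joined to C9, a methylene end with the negative formal charge. In `C[C:8]#[C:3]CC(=O)OC`, the triple bond C3-C8 has a methyl group on C8, and C3 carries a methylene group bearing the ester group. C5 has to reach C3 and C9 has to reach C8, so the two ends of the chain C5, N6, C9 close onto the two alkyne carbons. In the same step, the triple bonds C3-C8 and C5-N6 become double bonds. The product `COC(=O)CC1=C(C)CN=C1C` has a ring of five atoms, one of them nitrogen, and it carries no formal charges.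

How high is the saddle point between these two sides? What reaction energy belongs to the step? How far do these two numbers differ from one level to the next?

The saddle point and the minima on both sides were optimised at B3LYP-D3(BJ)/def2-SVP, and each other level is a single point on those geometries. From here on, unless the sentence names something else, read every energy as electronic energy at B3LYP-D3(BJ)/def2-SVP in the gas phase and every barrier as measured from the separated molecules. The calculation finds a 5.5 kcal/mol barrier at B3LYP-D3(BJ)/def2-SVP in the gas phase, in electronic energy, above the separated molecules. For the whole step from the two molecules to the ring, it yields a -94.0 kcal/mol reaction energy at B3LYP-D3(BJ)/def2-SVP in the gas phase, in electronic energy, between the separate, relaxed molecules of the two sides.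

The first single point uses B3LYP/def2-SVP. The step then has a 13.1 kcal/mol barrier at B3LYP/def2-SVP//B3LYP-D3(BJ)/def2-SVP in the gas phase, in electronic energy, above the separated molecules. Its counterpart for the whole step is a -85.1 kcal/mol reaction energy at B3LYP/def2-SVP//B3LYP-D3(BJ)/def2-SVP in the gas phase, in electronic energy, between the separate, relaxed molecules of the two sides. In electronic energy in the gas phase, the change from B3LYP-D3(BJ)/def2-SVP to B3LYP/def2-SVP//B3LYP-D3(BJ)/def2-SVP raises the barrier, counted from the separated molecules, by 7.6 kcal/mol.

The second single point uses ωB97X-D/def2-SVP. Here the step has an 8.1 kcal/mol barrier at ωB97X-D/def2-SVP//B3LYP-D3(BJ)/def2-SVP in the gas phase, in electronic energy, above the separated molecules. The whole step comes out with a -101.8 kcal/mol reaction energy at ωB97X-D/def2-SVP//B3LYP-D3(BJ)/def2-SVP in the gas phase, in electronic energy, between the separate, relaxed molecules of the two sides. In electronic energy in the gas phase, the change from B3LYP-D3(BJ)/def2-SVP to ωB97X-D/def2-SVP//B3LYP-D3(BJ)/def2-SVP raises the barrier, counted from the separated molecules, by 2.6 kcal/mol.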